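The bonds at stake in `C[C:9](=[CH2:3])[CH-:8][N+:7]#[C:1]c1ncco1>>C[C:9]1=[CH:8][N:7]=[C:1](c2ncco2)[CH2:3]1` are C1-C3, which forms, C1-N7, which drops from a triple to a double bond, C9-C3, which drops to a single bond, and C8-C9, which rises to a double bond. The reactant `[CH2:3]=[C:9](C)[CH-:8][N+:7]#[C:1]c1ncco1` has C8 with one hydrogen and a formal negative charge, N7 with a formal positive charge, and C9 with a methyl group and the methylene end C3. The product `C[C:9]1=[CH:8][N:7]=[C:1](c2ncco2)[CH2:3]1` holds a five-membered ring, closed by the new bond. The second member of the pair, `[CH2:3]=[C:9](C)[CH-:8][N+:7]#[C:1]c1ccc(C(=O)OC)cc1`, has the same chain of atoms and one change: the oxazol-2-yl group on C1 is replaced by a 4-(methoxycarbonyl)phenyl group. The varied group stands directly on C1, an atom that gains a bond.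

What does this exchange do to the barrier? How far has C1-C3 come at each transition state? What charge sits on the two atoms of that bond? And where does the step end?

The level here is ωB97M-V/def2-TZVP//B3LYP-D3(BJ)/def2-SVP in the gas phase and the kind of energy electronic energy, save where another is named; a barrier is measured from the reactant at its lowest located minimum. With the group on C1 as the one variable, going from the 4-(methoxycarbonyl)phenyl member to the oxazol-2-yl member raises the barrier in electronic energy above the reactant at its lowest located minimum at ωB97M-V/def2-TZVP//B3LYP-D3(BJ)/def2-SVP in the gas phase by 2.3 kcal/mol, from 10.4 kcal/mol to 12.7 kcal/mol.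

The transition state of each member comes next, and C1-C3 is the bond to ask about, with the varied group on one of its atoms. By bond order is meant the Wiberg bond order in the IAO basis, by charge the IAO charge, at B3LYP-D3(BJ)/def2-SVP. For this bond, the share of its change in bond order that C1-C3 has made at the transition state of the 4-(methoxycarbonyl)phenyl member, 25%, and that at the transition state of the oxazol-2-yl member, 25%, are about the same. The transition state is early in both members.

C1 itself carries the varied group, and its charge is the next thing to read. The charge on C1 at the transition state of the oxazol-2-yl member, 0.00 e, is more negative than that at the transition state of the 4-(methoxycarbonyl)phenyl member, 0.03 e. At the opposite end of the forming bond, the calculation has C3 with a charge of -0.32 e at the transition state of the oxazol-2-yl member and C3 with a charge of -0.34 e at the transition state of the 4-(methoxycarbonyl)phenyl member.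

The step ends at the ring. The reaction energy in electronic energy between the reactant and the product, each at its lowest located minimum at ωB97M-V/def2-TZVP//B3LYP-D3(BJ)/def2-SVP in the gas phase for the 4-(methoxycarbonyl)phenyl member, -51.0 kcal/mol, and that for the oxazol-2-yl member, -50.6 kcal/mol, are about the same. Back at the barriers, the barrier in electronic energy above the reactant at its lowest located minimum at B3LYP-D3(BJ)/def2-SVP in the gas phase for the oxazol-2-yl member, 14.6 kcal/mol, is higher than that for the 4-(methoxycarbonyl)phenyl member, 12.6 kcal/mol.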